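`c12ccccc2CCN1c1ncnc(c1)[O:2][CH:6]1[CH2:1][CH2:3][N:5]([C:7]([S:4]C(C)C)=O)[CH2:8][CH2:9]1`

We begin at the piperidine ring, C8-C9-C6-C1-C3-N5, the part that folds in this molecule: `c12ccccc2CCN1c1ncnc(c1)[O:2][CH:6]1[CH2:1][CH2:3][N:5]([C:7]([S:4]C(C)C)=O)[CH2:8][CH2:9]1`. Behind both energies and geometries stands a neural network potential, OrbMol v2. Let us walk around that ring on the board. N5 carries the carbonyl carbon C7, and C7 carries the sulfur S4, which holds an isopropyl group. Across the ring, C6 carries O2, and O2 leads out to a pyrimidine ring, which in turn holds the ring nitrogen of an indoline with its fused benzene ring. The atoms C1, C3, C8 and C9 are plain methylene carbons, and they join the two substituted ring positions, N5 and C6, along two paths. The step is a piperidine ring leaving its chair. The drawing leaves several things open, and we write them up as questions. Which chair do we begin from? What shape does the ring reach? How far does the pucker grow? Does N5 stay flat while the ring carbons move, and does the bond C7-N5 twist along the way? What does the climb cost, and where does the end sit? The chair is the one in which O2 on C6 is equatorial. A chair lies at the start and a twist-boat at the end. The total pucker of the ring goes from 0.56 Å in the chair to 0.61 Å in the transition state and to 0.76 Å in the twist-boat. The potential was trained to match ωB97M-V in def2-TZVPD. Now we look at N5 and its carbonyl neighbour. In the chair the total of the bond angles around N5 is about 360°, at the transition state 360°, in the twist-boat about 360°. At the transition state the twist about C7-N5 (zero when flat) comes to about 5°. Then we turn to the energies. Numbers mean gas-phase electronic energy, measured from the starting form. The ring makes a climb of 6.4 kcal/mol to the saddle point. A single starting conformer lies behind the barrier. The end lies 3.8 kcal/mol above the start. The twist-boat faces 2.6 kcal/mol for the reverse step. The step stops before the other chair, which was not computed.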